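Student: How high is the barrier for `CC(C)/[CH:3]=[S+:5]/[O-:7].Clc1cccc([C:4]#[CH:6])c1>>CC(C)[C@@H:3]1[S:5][O:7][C:4](c2cccc(Cl)c2)=[CH:6]1`, and what does its transition state look like if we begin from the structures alone?

Tutor: The forecaster reasoned at once that C3 would be the electrophilic end of the sulfur-bearing molecule, beside a positively charged sulfur. It reasoned that O7 would be the nucleophilic end, with the negative charge on it. The forecaster thought that the terminal alkyne carbon C6 should be the nucleophilic site on the other molecule, because attack there would place developing positive character on C4, where the attached aryl ring could delocalize it. The forecaster judged that the meta chlorine would be only mildly withdrawing and would leave this unchanged. The forecaster expected C3-C6 to be the advanced bond at the transition state. It expected O7-C4 to stay behind, with the oxygen closing onto the aryl-bearing carbon later along the path.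

The forecaster reasoned that bending a linear triple bond should cost distortion energy. It reasoned that the sulfur-bearing molecule would be moderately reactive and that it would not be highly activated. The forecaster inferred from these thoughts a number for the barrier above the encounter complex. The forecaster pictured both new bonds as still long at the saddle point, with the ring far from its final geometry. It reasoned that the carbon-carbon bond would already be substantially formed. The forecaster concluded that the transition state would be central.

Now to the molecules themselves. As drawn, from left to right, this step is a 1,3-dipolar cycloaddition of a sulfine (a thiocarbonyl oxide) to an alkyne. Partner A is `CC(C)/[CH:3]=[S+:5]/[O-:7]`, which bears C3, S5 and O7, and partner B is `[CH:6]#[C:4]c1cccc(Cl)c1`, which bears C4 and C6. In partner A an isopropyl group stands on C3, C3 is double-bonded to the positively charged S5, and S5 carries O7 with its negative charge. In partner B, C6 is the terminal alkyne carbon with its hydrogen, and C4 carries a benzene ring with the chlorine in the meta position. In the product these atoms make a five-membered ring: C3 is bonded to S5, S5 to O7, O7 to C4, and C6 closes the ring to C3, with a double bond between C4 and C6. Two bonds form, C3-C6 and O7-C4. C3-S5 drops to a single bond. The isopropyl group stays on C3, and the aryl ring stays on C4.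

Begin with the geometry of the saddle point. The optimised structure has C3-C6 measuring 2.07 Å at the transition state. The forecast of 2.20 Å for C3-C6 was 0.13 Å too long, which counts as a hit. The oxygen end of the ring shows O7-C4 measuring 2.50 Å. The forecast of 2.45 Å for O7-C4 was 0.05 Å too short, which counts as a hit. For comparison, the closed ring has C3-C6 measuring 1.51 Å at the product end of the path and O7-C4 measuring 1.37 Å.

Energy is the next question. Barriers are counted from the complex of the two partners; unless something else is named they are given in electronic energy, in the gas phase, at ωB97M-V/def2-TZVP//B3LYP-D3(BJ)/def2-SVP. The ring closure comes with a reaction energy of -51.1 kcal/mol in electronic energy between the minima at the two ends of the path at ωB97M-V/def2-TZVP//B3LYP-D3(BJ)/def2-SVP in the gas phase. The climb can be taken apart into what each partner pays and what the two receive from each other. The 12.2 kcal/mol of electronic energy to distort partner A, the 8.0 kcal/mol of electronic energy to distort partner B and the electronic interaction energy of -10.5 kcal/mol between them add up to the barrier of 9.7 kcal/mol in electronic energy above the separated molecules at B3LYP-D3(BJ)/def2-SVP in the gas phase. Your first question lands on a barrier of 23.9 kcal/mol in electronic energy above the complex of the two partners at ωB97M-V/def2-TZVP//B3LYP-D3(BJ)/def2-SVP in the gas phase. The blind forecast of 21.0 kcal/mol for the barrier in electronic energy above the complex of the two partners at ωB97M-V/def2-TZVP//B3LYP-D3(BJ)/def2-SVP in the gas phase was 2.9 kcal/mol too low.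

Last comes the look of the saddle point. Charges are IAO charges and bond orders are Wiberg bond orders in the IAO basis, at B3LYP-D3(BJ)/def2-SVP. The calculation has C3-C6 with a bond order of 0.41 at the transition state and O7-C4 with a bond order of 0.17. Among the bonds already present in the partners stand C3-S5 with a bond order of 1.30, C6-C4 with a bond order of 2.44 and S5-O7 with a bond order of 1.19. Partner B has given up 0.03 e of charge at the transition state, and partner A has taken up 0.03 e of charge at the transition state. As for the sequence, along the path the bonds change in one stage, and along the path C3-C6 changes before O7-C4. C3-C6 stands at 41% of its change in bond order at the transition state, and O7-C4 stands at 17% of its change in bond order. The two forming bonds have made 29% of their change in bond order on average. The two bonds also give a synchronicity of 0.58 at the transition state. The blind forecast that the transition state would be central does not hold: the saddle point is early.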